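What do the drawn structures alone settle? In `C[C:5]1(NN)[O:4][O:3]1` the carbon C5 sits in a ring of three atoms with the two oxygens O4 and O3, which are bonded to each other. C5 also bears a methyl group and a hydrazino group, attached through nitrogen. In `C/[C:5](NN)=[O+:4]\[O-:3]` the ring is open. C5-O3 breaks, while C5-O4 rises to a double bond. O4 then carries a formal positive charge, and O3, now held only by O4, a formal negative one. No other bond is made or lost, and the reacting atoms at the transition state are the three atoms of the ring itself.

What would one expect from this, with no number at hand? The forecaster reasoned that only one bond is cleaved and that the cleavage should go along with a flattening at C5, so that the path would need a single transition state and would run in one stage. The forecaster thought that the open form is a costly dipole and that a real single bond has to be given up. It reasoned that the lone pair on the nitrogen attached to C5 could spread into the carbon-oxygen pi system once C5 flattens, and that the methyl group would help as well. That help was expected to bring the barrier down from that of the parent ring. The forecaster held that this help would arrive only when O3 has largely left, so that the transition state should look like the open product.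

Before any of this can be tested, two conventions have to be known. On the energies: unless something else is named, an energy here is an electronic energy at B3LYP-D3(BJ)/def2-SVP in the gas phase, and a barrier is counted from the minimum at the reactant end of the path. On the bonds: bond orders are Wiberg bond orders in the IAO basis.

Where does the breaking bond stand near the start of the stretch, and what has been paid there? The calculation gives that at 24% of the stretch of the path in which the bonds change the electronic energy at B3LYP-D3(BJ)/def2-SVP in the gas phase is 10.3 kcal/mol above the minimum at the reactant end of the path, with C5-O3 at 1.59 Å (bond order 0.68).

The next thing to look at is the same carbon-oxygen contact further on, with the ring opened wider. Here at 76% of that stretch the energy is 22.9 kcal/mol, with C5-O3 at 1.94 Å (bond order 0.33).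

How high is the top? The calculation gives a barrier of 24.5 kcal/mol in electronic energy above the minimum at the reactant end of the path at B3LYP-D3(BJ)/def2-SVP in the gas phase. Does a second level on the same geometries tell of another height? It gives a barrier of 25.7 kcal/mol in electronic energy above the minimum at the reactant end of the path at ωB97M-V/def2-TZVP//B3LYP-D3(BJ)/def2-SVP in the gas phase.

On the height, the blind forecast of 28.0 kcal/mol for the barrier in electronic energy above the minimum at the reactant end of the path at B3LYP-D3(BJ)/def2-SVP in the gas phase came out 3.5 kcal/mol too high. Where on the path does the top lie? Here the transition state comes at 101% of the stretch of the path in which the bonds change, and the blind forecast that the transition state would be late holds: judged by how far the bond changes have come, the transition state is late. On the shape of the path, the forecast that the path would run in one stage holds: the path has a single stage.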